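`CC(=O)c1ccc([C:5](=[CH2:6])/[CH:7]=[CH:8]\[CH3:9])cc1`

Notes to self, reading the drawing first. On the left, C5 carries the aryl ring, and that ring has an acetyl group at its para position. C5 is double bonded to the methylene carbon C6 and singly bonded to C7. C7 is double bonded to C8, and C8 carries the methyl carbon C9, which holds H9. So the reacting chain runs C6, C5, C7, C8, C9, with the aryl ring on C5, next to the C6 end.

The step as drawn: `CC(=O)c1ccc([C:5](=[CH2:6])/[CH:7]=[CH:8]\[CH3:9])cc1>>CC(=O)c1ccc(/[C:5]([CH3:6])=[CH:7]/[CH:8]=[CH2:9])cc1`.

Reading left to right, H9-C6 forms and H9-C9 breaks. C5-C6 drops to a single bond and C8-C7 drops to a single bond, while C7-C5 rises to a double bond and C9-C8 rises to a double bond. On the right, C6 is a methyl carbon holding the former H9, C5 still carries the aryl ring, and C9 is a methylene end.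

The step drawn here, read from left to right, is a [1,5]-sigmatropic hydrogen shift.

From these structures one would expect the hydrogen to bridge the two chain ends through a single transition state. The forecaster reasoned that the old carbon-hydrogen bond would stretch while the new one formed. It concluded that neither change would precede the other, so the two should run together. The forecaster expected a smooth path in one stage with no intermediate plateau. The forecaster judged reactant and product to be close in energy. It expected the hydrogen to be shared symmetrically and the transition state to be central. The forecaster assumed that the aryl ring on C5 would neither strongly stabilise nor destabilise the delocalised transition state. The barrier should then stay near what the same chain would show with no aryl group.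

Now for the calculation. Unless the sentence names something else, read every energy as electronic energy at B3LYP-D3(BJ)/def2-SVP in the gas phase and every barrier as measured from the minimum at the reactant end of the path. Also, the charges are IAO charges and the bond orders are of Wiberg's kind, in the IAO basis.

Watch H9 between C6 and C9. The point at 3% of the stretch of the path in which the bonds change has an electronic energy at B3LYP-D3(BJ)/def2-SVP in the gas phase of 13.1 kcal/mol above the minimum at the reactant end of the path, with 2.02 Å for H9-C6 (bond order 0.05), 1.11 Å for H9-C9 (0.90).

Where does the transition state lie? The transition state lies at 49% of the stretch of the path in which the bonds change. The bonds to read there are H9-C6 and H9-C9: the point at 49% of the stretch of the path in which the bonds change has an electronic energy at B3LYP-D3(BJ)/def2-SVP in the gas phase of 32.3 kcal/mol above the minimum at the reactant end of the path, with 1.43 Å for H9-C6 (bond order 0.47), 1.43 Å for H9-C9 (0.46).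

How far along are H9-C9 and H9-C6 at that point? At the transition state, H9-C9 and H9-C6 are about equally far along. Over the stretch as a whole, H9-C9 is half changed at 48% of the stretch of the path in which the bonds change, and H9-C6 is half changed at 50% of that stretch. On the sequence of the two bonds, the blind forecast that the two bonds would change together along the path is left without a verdict here.

The blind forecast that the transition state would be central holds: at the transition state the two forming and breaking bonds stand, on average, at 50% of their change in bond order; under 40% counts as early and over 60% as late, so it is central; the per cent of the stretch measures something else, the place on the way.

Now the profile as a whole: the blind forecast that the path would run in one stage holds: the path runs in one stage.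

How high is the climb? The calculation puts it at a barrier of 37.0 kcal/mol at ωB97M-V/def2-TZVP//B3LYP-D3(BJ)/def2-SVP in the gas phase, in electronic energy, above the minimum at the reactant end of the path. Beside that figure stands a barrier of 32.3 kcal/mol at B3LYP-D3(BJ)/def2-SVP in the gas phase, in electronic energy, above the minimum at the reactant end of the path. The blind forecast of 34.0 kcal/mol for the barrier in electronic energy above the minimum at the reactant end of the path at B3LYP-D3(BJ)/def2-SVP in the gas phase turned out 1.7 kcal/mol too high, which counts as a hit.

At 49% of the stretch of the path in which the bonds change, the path is not yet at its end: the energy there lies 32.3 kcal/mol above the minimum at the product end of the path. The calculation finds a 0.0 kcal/mol reaction energy at B3LYP-D3(BJ)/def2-SVP in the gas phase, in electronic energy, between the minima at the two ends of the path.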